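Look at the reaction as drawn, `O=C(C(F)(F)F)[C:5]1=[CH:3][CH2:12][CH2:9][CH:11]=[CH:10]1.O=C1OC(=O)[CH:13]=[CH:4]1>>O=C(C(F)(F)F)[c:5]1[cH:3][cH:12][cH:9][cH:11][cH:10]1.O=C1OC(=O)[CH2:13][CH2:4]1`, and ask which groups sit on or next to the reacting atoms. On the left you have a six-membered ring in which two neighbouring carbons, C12 and C9, each carry two hydrogens. What stands next to C12? C3, which is double-bonded to C5, and C5 bears the trifluoroacetyl group. Next to C9 stands C11, double-bonded to C10. On the right you have a five-membered anhydride ring, and its alkene carbons C4 and C13 each stand next to a ring carbonyl group.

What has to change? The bonds H12-C12 and C9-H9 break, while H12-C4 and H9-C13 form. The left ring ends up as a benzene ring that still carries the trifluoroacetyl group, and C4-C13 drops to a single bond. As drawn, from left to right, this step is a transfer of two hydrogens from a dihydroarene to an alkene, drawn as one step.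

The saddle point and the minima on both sides were optimised at B3LYP-D3(BJ)/def2-SVP, and each of the other levels you meet here is a single point on those geometries. So what is open? How high is the barrier at that level, how much energy lies between the two sides, and what does each of the other levels give?

You need a convention now: unless something else is named, an energy here is an electronic energy at B3LYP-D3(BJ)/def2-SVP in the gas phase, and a barrier is counted from the separated molecules. How high is the barrier, then? The calculation gives an 18.2 kcal/mol barrier in electronic energy above the separated molecules at B3LYP-D3(BJ)/def2-SVP in the gas phase. Across the whole step you have a reaction energy in electronic energy between the separate, relaxed molecules of the two sides at B3LYP-D3(BJ)/def2-SVP in the gas phase that comes to -38.1 kcal/mol.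

Now stay with the same functional and swap the basis set. What do you get? On those geometries you find a 23.3 kcal/mol barrier in electronic energy above the separated molecules at B3LYP-D3(BJ)/def2-TZVP//B3LYP-D3(BJ)/def2-SVP in the gas phase. Beside it stands a reaction energy in electronic energy between the separate, relaxed molecules of the two sides at B3LYP-D3(BJ)/def2-TZVP//B3LYP-D3(BJ)/def2-SVP in the gas phase that comes to -37.3 kcal/mol. In electronic energy in the gas phase, the change from B3LYP-D3(BJ)/def2-SVP to B3LYP-D3(BJ)/def2-TZVP//B3LYP-D3(BJ)/def2-SVP raises the barrier, counted from the separated molecules, by 5.1 kcal/mol.

Next, return to the first basis set and swap the functional. Here you find a 15.3 kcal/mol barrier in electronic energy above the separated molecules at PBE0-D3(BJ)/def2-SVP//B3LYP-D3(BJ)/def2-SVP in the gas phase. For the two sides you find a reaction energy in electronic energy between the separate, relaxed molecules of the two sides at PBE0-D3(BJ)/def2-SVP//B3LYP-D3(BJ)/def2-SVP in the gas phase that comes to -38.9 kcal/mol. In electronic energy in the gas phase, the change from B3LYP-D3(BJ)/def2-SVP to PBE0-D3(BJ)/def2-SVP//B3LYP-D3(BJ)/def2-SVP lowers the barrier, counted from the separated molecules, by 2.9 kcal/mol.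

Keep that functional and take the second basis set again. On the same geometries you now have a 19.6 kcal/mol barrier in electronic energy above the separated molecules at PBE0-D3(BJ)/def2-TZVP//B3LYP-D3(BJ)/def2-SVP in the gas phase. With it comes a reaction energy in electronic energy between the separate, relaxed molecules of the two sides at PBE0-D3(BJ)/def2-TZVP//B3LYP-D3(BJ)/def2-SVP in the gas phase that comes to -37.8 kcal/mol. In electronic energy in the gas phase, the change from B3LYP-D3(BJ)/def2-SVP to PBE0-D3(BJ)/def2-TZVP//B3LYP-D3(BJ)/def2-SVP raises the barrier, counted from the separated molecules, by 1.4 kcal/mol.

One level remains, with a functional and a basis set of its own. What does it give? You read a 26.5 kcal/mol barrier in electronic energy above the separated molecules at ωB97X-D/6-311+G(d,p)//B3LYP-D3(BJ)/def2-SVP in the gas phase. Next to that stands a reaction energy in electronic energy between the separate, relaxed molecules of the two sides at ωB97X-D/6-311+G(d,p)//B3LYP-D3(BJ)/def2-SVP in the gas phase that comes to -37.7 kcal/mol. In electronic energy in the gas phase, the change from B3LYP-D3(BJ)/def2-SVP to ωB97X-D/6-311+G(d,p)//B3LYP-D3(BJ)/def2-SVP raises the barrier, counted from the separated molecules, by 8.3 kcal/mol.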